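Notes to self on the imine pair, reading the drawing before any numbers. In `C[C:6](C)=[N:7]c1cc(F)cc(F)c1` the nitrogen N7 carries a 3,5-difluorophenyl ring, and its neighbour C6 carries two methyl groups. The other member, `CC[N:7]=[C:6](C)C`, has an ethyl group on N7 and the same two methyl groups on C6. The partner in both is `[OH:8][CH2:3]C(F)F`, where C3 bears a difluoromethyl group, the hydrogen H3 and the oxygen O8, and O8 bears H8. Written out for the ring member: `FC(F)[CH2:3][OH:8].C[C:6](C)=[N:7]c1cc(F)cc(F)c1>>FC(F)[CH:3]=[O:8].C[CH:6](C)[NH:7]c1cc(F)cc(F)c1`. H3 leaves C3 and ends on C6, while H8 leaves O8 and ends on N7. Two bonds form, H3-C6 and H8-N7, and two break, H3-C3 and O8-H8. C3-O8 rises to a double bond and C6-N7 drops to a single bond. The one change sits directly on N7, an atom that takes on a new bond.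

The forecaster reasoned that the passage of H3 to C6 as a hydride would be the demanding part. The forecaster expected negative charge to build up on C6 and especially on N7. The forecaster thought the difluorinated ring would draw density from the carbon-nitrogen double bond and spread that charge. The ethyl group was expected to do the opposite. The forecaster judged the weaker basicity of N7 to count for less than this activation. The forecaster concluded that the 3,5-difluorophenyl member would have the lower barrier and that the gap would be of a definite size.

Energies are given in electronic energy at ωB97M-V/def2-TZVP//B3LYP-D3(BJ)/def2-SVP in the gas phase and a barrier is counted from the separated molecules, unless something else is named. The blind forecast that the 3,5-difluorophenyl member would have the lower barrier does not hold: the barrier in electronic energy above the separated molecules at ωB97M-V/def2-TZVP//B3LYP-D3(BJ)/def2-SVP in the gas phase for the 3,5-difluorophenyl member, 29.5 kcal/mol, is higher than that for the ethyl member, 25.0 kcal/mol. On the size of the gap, the blind forecast of 3.0 kcal/mol for the gap by which the 3,5-difluorophenyl member would lie below the other, both barriers taken in electronic energy above the separated molecules at ωB97M-V/def2-TZVP//B3LYP-D3(BJ)/def2-SVP in the gas phase, came out 7.5 kcal/mol too large. With the ring in place of the ethyl group on N7, the barrier in electronic energy above the separated molecules at ωB97M-V/def2-TZVP//B3LYP-D3(BJ)/def2-SVP in the gas phase of the 3,5-difluorophenyl member lies 4.5 kcal/mol above that of the ethyl member.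

Now the two transition states. By bond order is meant the Wiberg bond order in the IAO basis, at B3LYP-D3(BJ)/def2-SVP. As for the position along the path, the transition state is central in both members.

Start at the changed atom, with H8-N7 and its partner O8-H8: at the transition state of the 3,5-difluorophenyl member, O8-H8 and H8-N7 are about equally far along, and at the transition state of the ethyl member, O8-H8 and H8-N7 are about equally far along. Next door sits C6, the atom that receives H3. At the transition state of the 3,5-difluorophenyl member, H3-C6 is less advanced than H8-N7, and at the transition state of the ethyl member, H3-C6 is less advanced than H8-N7. Then the two bonds around H3 itself: H3-C3 and H3-C6 are about equally far along at the transition state of the 3,5-difluorophenyl member, and at the transition state of the ethyl member, H3-C3 and H3-C6 are about equally far along. For the two bonds that break, O8-H8 is further along than H3-C3 at the transition state of the 3,5-difluorophenyl member, and at the transition state of the ethyl member, H3-C3 is less advanced than O8-H8.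

Setting the members side by side, the two members are about the same in the mean share of their change in bond order that the four forming and breaking bonds have made, the share of its change in bond order that H3-C6 has made, the share of its change in bond order that H8-N7 has made, the share of its change in bond order that H3-C3 has made, the share of its change in bond order that O8-H8 has made and the synchronicity, all at the transition state.

At the end of the step, the reaction energy in electronic energy between the separate, relaxed molecules of the two sides at ωB97M-V/def2-TZVP//B3LYP-D3(BJ)/def2-SVP in the gas phase for the ethyl member, 5.0 kcal/mol, is higher than that for the 3,5-difluorophenyl member, 2.6 kcal/mol.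

Last, the pair of barriers at the level of the geometries: the barrier in electronic energy above the separated molecules at B3LYP-D3(BJ)/def2-SVP in the gas phase for the 3,5-difluorophenyl member, 16.8 kcal/mol, is higher than that for the ethyl member, 13.3 kcal/mol.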